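Start with what you can see in the drawing, `c1cc([CH2:4]/[CH:6]=[CH:1]\[CH:3]=[CH2:8])ccn1`. C4 is a saturated carbon with four neighbours: H4, a second hydrogen, a pyridine ring joined through the carbon opposite the nitrogen, and C6. From C6 the chain runs on through C1 and C3 to C8, a methylene end. C6 and C1 share a cis double bond, C3 and C8 share a terminal double bond, and a single bond joins C1 to C3. The reaction as drawn, `c1cc([CH2:4]/[CH:6]=[CH:1]\[CH:3]=[CH2:8])ccn1>>c1cc(/[CH:4]=[CH:6]\[CH:1]=[CH:3]/[CH3:8])ccn1`, takes H4 off C4 and puts it on C8.

Which bonds change? H4-C4 breaks and H4-C8 forms. C4-C6 rises to a double bond and C1-C3 rises to a double bond, while C6-C1 drops to a single bond and C3-C8 drops to a single bond. That list serves both paths. Where is the fork, then? It lies in how the new C4-C6 double bond is drawn. The inward one-five shift to ZZ-alkenes gives `[CH3:8]/[CH:3]=[CH:1]\[CH:6]=[CH:4]/c1ccncc1`, with the pyridine ring cis to C1 across C4-C6. The outward one-five shift to EZ-alkenes gives `[CH3:8]/[CH:3]=[CH:1]\[CH:6]=[CH:4]\c1ccncc1`, with the ring trans to C1 across that bond. Both products carry a methyl group at C8, and both have a cis arrangement about C1-C3.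

What can you reason from the drawings alone? The forecaster pictured the transition structure as a compact ring of C4, C6, C1, C3, C8 and H4. It reasoned that the pyridine ring on the inward path would lie over the interior of that array and would press against the hydrogens on C8 and C3. The forecaster argued that the ring would then twist out of line with the forming diene and would give up conjugation. On the outward path the ring should have open space and should align with the forming pi system. The forecaster reasoned that a transition state close to the all-cis product would inherit part of that product's burden. The forecaster expected that the outward path would have the lower barrier and that a clear gap would separate the two.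

What follows is electronic energy at ωB97M-V/def2-TZVP on geometries from B3LYP-D3(BJ)/def2-SVP in the gas phase wherever nothing else is named, with each barrier counted from the reactant at its lowest located minimum. The blind forecast that the outward one-five shift to EZ-alkenes path would have the lower barrier holds: the barrier in electronic energy above the reactant at its lowest located minimum at ωB97M-V/def2-TZVP//B3LYP-D3(BJ)/def2-SVP in the gas phase on the outward one-five shift to EZ-alkenes path, 35.4 kcal/mol, is lower than that on the inward one-five shift to ZZ-alkenes path, 37.5 kcal/mol. Turning to the size of the separation, the blind forecast of 3.5 kcal/mol for the gap by which the outward one-five shift to EZ-alkenes path would lie below the other, both barriers taken in electronic energy above the reactant at its lowest located minimum at ωB97M-V/def2-TZVP//B3LYP-D3(BJ)/def2-SVP in the gas phase, came out 1.4 kcal/mol too large, which counts as a hit.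

What does the fork come to? The outward one-five shift to EZ-alkenes path is favoured over the inward one-five shift to ZZ-alkenes path, of the paths computed, and the barrier in electronic energy above the reactant at its lowest located minimum at ωB97M-V/def2-TZVP//B3LYP-D3(BJ)/def2-SVP in the gas phase of the outward one-five shift to EZ-alkenes path lies 2.1 kcal/mol below that of the inward one-five shift to ZZ-alkenes path.

Now look inside the two saddle points. Bond orders are Wiberg bond orders in the IAO basis, at B3LYP-D3(BJ)/def2-SVP. Where does each one stand on the way from reactant to product? The transition state is central in both paths. And how far has H4 travelled between C4 and C8? At the transition state of the inward one-five shift to ZZ-alkenes path, H4-C4 and H4-C8 are about equally far along. Ask it of the second path too: at the transition state of the outward one-five shift to EZ-alkenes path, H4-C4 and H4-C8 are about equally far along. Lay the bond changes of the two saddle points side by side, and the two paths are about the same in the mean share of their change in bond order that the two forming and breaking bonds have made, the share of its change in bond order that H4-C8 has made, the share of its change in bond order that H4-C4 has made and the synchronicity, all at the transition state.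

Look past the saddle points to the two products. The reaction energy in electronic energy between the separate, relaxed molecules of the two sides at ωB97M-V/def2-TZVP//B3LYP-D3(BJ)/def2-SVP in the gas phase on the inward one-five shift to ZZ-alkenes path, -2.3 kcal/mol, is higher than that on the outward one-five shift to EZ-alkenes path, -4.6 kcal/mol.

One last comparison goes back to the method that supplied the geometries. The barrier in electronic energy above the reactant at its lowest located minimum at B3LYP-D3(BJ)/def2-SVP in the gas phase on the outward one-five shift to EZ-alkenes path, 31.0 kcal/mol, is lower than that on the inward one-five shift to ZZ-alkenes path, 33.1 kcal/mol.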